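The reactant `C=[C:1]=[N:5]/[CH:4]=[CH:9]\O` is an open chain. C1 is the middle carbon of a cumulated unit: on one side it carries a terminal methylene group through a double bond, on the other it is doubly bonded to N5. N5 is singly bonded to C4, and C4 is doubly bonded to C9, which bears the hydroxyl group. In the product `C=[C:1]1[N:5]=[CH:4][CH:9]1O` the atoms C1, N5, C4 and C9 make up a four-membered ring, the methylene group remains outside that ring on C1, and the hydroxyl group stays on C9. Reading one drawing against the other, C9-C1 forms. C9-C4 drops to a single bond. C4-N5 rises to a double bond. N5-C1 drops to a single bond. No bond breaks, and at the transition state the reacting atoms form a ring of four atoms.

From the structures alone, the forecaster reasoned that a step with one new bond and otherwise only a shift of pi electrons should pass through a single transition state in one stage. The forecaster thought that the hydroxyl group would push electron density onto C9 (a mistake, since this pi donor enriches the far carbon, C4) and that C1 would act as the electrophilic end, so that on this view the closure should be eased. The forecaster argued that the small ring with its two double bonds should be costly, so that the transition state would come late. It reasoned that the supposedly matched ends would take something off the barrier, but that the closure would still need a lot of energy.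

Following the path requires two conventions. For the bonds, charges are IAO charges and bond orders are Wiberg bond orders in the IAO basis. For the energies, unless something else is named, an energy here is an electronic energy at B3LYP-D3(BJ)/def2-SVP in the gas phase, and a barrier is counted from the minimum at the reactant end of the path.

The quantity to watch is the separation of C9 and C1, the two ends of the chain. At the start, 2% into the stretch of the path in which the bonds change, the electronic energy at B3LYP-D3(BJ)/def2-SVP in the gas phase stands at 40.4 kcal/mol above the minimum at the reactant end of the path; C9-C1 is 2.37 Å long (bond order 0.14). The next question is where the top of the profile lies: the transition state lies at 41% of the stretch of the path in which the bonds change. Its height in the calculation is a 56.4 kcal/mol barrier in electronic energy above the minimum at the reactant end of the path at B3LYP-D3(BJ)/def2-SVP in the gas phase. A single-point energy on the same geometry yields a 53.5 kcal/mol barrier in electronic energy above the minimum at the reactant end of the path at ωB97M-V/def2-TZVP//B3LYP-D3(BJ)/def2-SVP in the gas phase. On the height, the blind forecast of 32.0 kcal/mol for the barrier in electronic energy above the minimum at the reactant end of the path at B3LYP-D3(BJ)/def2-SVP in the gas phase lies 24.4 kcal/mol under the calculated value. As to the place of the saddle point, the blind forecast that the transition state would be late does not hold: judged by how far the bond changes have come, the transition state is central.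

How far along is the new bond itself? C9-C1 reaches half of its change at 44% of the stretch of the path in which the bonds change. Beyond the top the same pair of atoms is looked at once again: 72% into the stretch of the path in which the bonds change, the electronic energy at B3LYP-D3(BJ)/def2-SVP in the gas phase stands at 44.4 kcal/mol above the minimum at the reactant end of the path; C9-C1 is 1.89 Å long (bond order 0.78). The blind forecast that the path would run in one stage holds: along the path the bonds change in one stage.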